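Two neighbouring carbons carry the reacting groups in the step drawn as `CC(C)[C@H:5](C)[CH2:7][N+:4](C)(C)[O-:6]>>CC(C)[C:5](C)=[CH2:7].C[N:4](C)[OH:6]`. As drawn, from left to right, this step is a Cope elimination. The reactant is an amine oxide. Its nitrogen N4 bears a formal positive charge and four substituents: two methyl groups, the methylene carbon C7 and the oxygen O6, which bears a formal negative charge. C7 is bonded to C5, a stereocentre as drawn, whose other substituents are a methyl group, an isopropyl group and the hydrogen H5. O6 and H5 stand at the two ends of the chain O6, N4, C7, C5, H5. Two bonds break, H5-C5 and C7-N4, and one forms, H5-O6. C5-C7 rises to a double bond. The products are the alkene `[CH2:7]=[C:5](C)C(C)C`, in which C5 bears the methyl and isopropyl groups and the double bond to a terminal methylene C7, and the hydroxylamine `C[N:4](C)[OH:6]`, with the former H5 on O6 and a neutral N4.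

Electronic energies in the gas phase, barriers from the reactant at its lowest located minimum; both levels on geometries from B3LYP-D3(BJ)/def2-SVP. This step's barrier is 18.7 kcal/mol at B3LYP-D3(BJ)/def2-SVP and 21.2 kcal/mol at B3LYP-D3(BJ)/def2-TZVP: it moves by +2.5 kcal/mol. Its class, 58 steps computed alike, has a median of +2.9 kcal/mol for that change, with eight of ten from +1.7 kcal/mol to +3.7 kcal/mol: this step lies inside that span. For a next step of this class computed alike: add the class's median to the barrier at B3LYP-D3(BJ)/def2-SVP and allow for 1.2 kcal/mol: in eight of ten or more of these steps the sum lay that near the barrier at B3LYP-D3(BJ)/def2-TZVP. With nothing added this step's barriers at B3LYP-D3(BJ)/def2-SVP and at B3LYP-D3(BJ)/def2-TZVP lie 2.5 kcal/mol apart; once the median is added the distance is 0.4 kcal/mol (the sum: 21.6 kcal/mol): within the allowance. This step is one of the 58 steps counted.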